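`C[C@@H]1N(c2ccc(C#N)c3ccccc23)CC[C:2]1=[O:3].[RuH:4]<-1<-2<-3<-4<-56(<-[NH2:1]CC[N]6S(=O)(=O)c6ccc(C)cc6)<-[cH]6[cH]1[c]2(C)[cH]5[cH]4[c]63C(C)C`

The organic partner is a ketone, C2-O3, in a five-membered ring, and it is held as a separate molecule beside a ruthenium complex. The ring carbon next to C2 carries a methyl group, and the ring nitrogen beyond it carries a cyanonaphthyl group. The step reads `C[C@@H]1N(c2ccc(C#N)c3ccccc23)CC[C:2]1=[O:3].[RuH:4]<-1<-2<-3<-4<-56(<-[NH2:1]CC[N]6S(=O)(=O)c6ccc(C)cc6)<-[cH]6[cH]1[c]2(C)[cH]5[cH]4[c]63C(C)C>>C[C@@H]1N(c2ccc(C#N)c3ccccc23)CC[C@@H:2]1[OH:3].[Ru:4]1<-2<-3<-4<-5<-6([N](CC[NH:1]1)S(=O)(=O)c1ccc(C)cc1)<-[c]1([cH]6[cH]2[c]5(C)[cH]3[cH]14)C(C)C`. OrbMol v2 (a neural network potential) supplied the energies and geometries. The two drawn molecules lie together as one complex at the start and at the end. The change drawn is a transfer of two hydrogens, one from ruthenium and one from nitrogen, to a carbonyl group. In the drawing C2-H4 and O3-H1 form while Ru4-H4 and N1-H1 break. This is one step of the cycle, from a complex treated as formed. The ligands on Ru4 at the start include cymene and a tosylated ethylenediamine. Both nitrogens of that diamine sit on Ru4, N1 carries H1, and the metal also carries H4.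

The forecaster had the drawing, the kind of step, the method and a note on the starting form, and no number. The forecaster judged the neutral complex a good hydride donor, with the cymene ring and the amine arm pushing density onto ruthenium and the tosylated nitrogen still a strong donor. It reasoned that H1 was acidic enough to hydrogen-bond to O3, leaving the carbonyl group held and polarised from the outset. It expected one concerted, six-membered saddle point, with the hydride leading and the proton lagging. It judged the ketone an ordinary dialkyl type, helped a little by the pull of the ring nitrogen and its electron-poor aryl group, and hindered only mildly by the methyl group. It reasoned that a bound complex in the gas phase paid no charge separation penalty beyond the polar saddle point. It expected the energy change to be a little uphill, the reduced ketone being offset by the unsaturated metal amide, with nitrogen donation and the new hydroxyl contact compensating. It placed the saddle point moderately early to central, with C2-H4 still long and Ru4-H4 only modestly stretched.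

OrbMol v2 aims to copy ωB97M-V/def2-TZVPD; a small network taught at that level on like steps corrected its electronic energies. Electronic energies include no zero-point energy, while a hydrogen moves in this step. Gas-phase electronic energy is meant, measured from the starting form. The calculation returns a 16.5 kcal/mol barrier. A single conformer and arrangement of the partners was followed, and a lower one may exist. The guess of 9.0 kcal/mol for the barrier ended up 7.5 kcal/mol too low. The step ends 4.2 kcal/mol above its start. The final form then faces an activation barrier of 12.3 kcal/mol for the way back. For end minus start the guess stood at 2.0 kcal/mol, 2.2 kcal/mol too low.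

The geometry completes the answer. The hydride still bridges metal and carbon at the transition state, nearer to carbon, while the proton is on the move. C2-H4 measures 1.23 Å at the top of the barrier. The guess for C2-H4 at the saddle, 1.55 Å, ended up 0.32 Å too long. At the top of the barrier Ru4-H4 reads 1.95 Å. For Ru4-H4 at the transition state the guess stood at 1.72 Å, 0.23 Å too short. O3-H1 comes to 1.43 Å at the top of the barrier, and at the top of the barrier N1-H1 is 1.11 Å. O3-C2 measures 1.32 Å at the top of the barrier, and Ru4-N1 is 2.10 Å at the top of the barrier. The angle Ru4-H4-C2 is 151° at the top of the barrier, and the angle N1-H1-O3 is 165° at the top of the barrier. The path runs through to the alcohol, and it is less sure that no ion pair, with the hydride alone moved, lies on the way behind a saddle point of its own. No bond lengths are given for the start and the end, as too few were checked.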